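`FC(F)[C:3]#[N+:5][S-:4].C[C:9](c1cccs1)=[O:8]`

One group differs between the two reactions, and it is the group on C3. In one member C3 carries a difluoromethyl group, as in `FC(F)[C:3]#[N+:5][S-:4]`; in the other it carries a cyanomethyl group, as in `N#CC[C:3]#[N+:5][S-:4]`. Everything else stays as it is: the chain C3, N5, S4 with a formal positive charge on N5 and a formal negative charge on S4, and the other molecule, the ketone `C[C:9](c1cccs1)=[O:8]`, with its thiophene ring and its methyl group on C9.

Where does the varied group sit relative to the reacting atoms? The difluoromethyl member is drawn as `FC(F)[C:3]#[N+:5][S-:4].C[C:9](c1cccs1)=[O:8]>>C[C@:9]1(c2cccs2)[S:4][N:5]=[C:3](C(F)F)[O:8]1`, and the cyanomethyl member as `N#CC[C:3]#[N+:5][S-:4].C[C:9](c1cccs1)=[O:8]>>C[C@@:9]1(c2cccs2)[S:4][N:5]=[C:3](CC#N)[O:8]1`. C3-O8 forms, S4-C9 forms, C3-N5 drops from a triple to a double bond, and O8-C9 drops to a single bond. The ring closes through C3, N5, S4, C9 and O8. The varied group is bonded directly to C3, an atom that gains a bond. S4 lies two bonds away from C3, across N5.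

Two questions are open. What does the exchange of this group do to the barrier? And what differs between the two members at the transition state?

Here the level is ωB97M-V/def2-TZVP//B3LYP-D3(BJ)/def2-SVP in the gas phase, energies are told in electronic energy and a barrier is measured from the separated molecules, save where something else is named. In the calculation, going from the cyanomethyl member to the difluoromethyl member raises the barrier in electronic energy above the separated molecules at ωB97M-V/def2-TZVP//B3LYP-D3(BJ)/def2-SVP in the gas phase by 1.7 kcal/mol, from 4.4 kcal/mol to 6.1 kcal/mol.

Now the transition states of both members. The bond orders are of Wiberg's kind, in the IAO basis and the charges are IAO charges, at B3LYP-D3(BJ)/def2-SVP. As for the position on the path, the transition state is early in both members. The varied group stands on C3. The atom to ask about next is C3 itself: what charge does it carry at the transition state? The charge on C3 at the transition state of the difluoromethyl member, 0.18 e, is more negative than that at the transition state of the cyanomethyl member, 0.23 e.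

What of the new bonds and the other reacting atoms? C3-O8 and S4-C9 are the two bonds to compare, and S4, O8 and C9 are the three atoms. The two members are about the same in the mean share of their change in bond order that the two forming bonds have made, the charge on S4, the charge on O8 and the charge on C9, all at the transition state.

How evenly do the two new bonds change at that point? The optimised structures have a synchronicity of 0.83 at the transition state of the difluoromethyl member and a synchronicity of 0.88 at the transition state of the cyanomethyl member.

Where does the step end? Both products hold the closed ring, with the varied group still on C3. The reaction energy in electronic energy between the separate, relaxed molecules of the two sides at ωB97M-V/def2-TZVP//B3LYP-D3(BJ)/def2-SVP in the gas phase for the cyanomethyl member, -40.2 kcal/mol, and that for the difluoromethyl member, -39.8 kcal/mol, are about the same.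

The barrier can also be read at the level of the geometries themselves, where the barrier in electronic energy above the separated molecules at B3LYP-D3(BJ)/def2-SVP in the gas phase for the difluoromethyl member, 1.0 kcal/mol, is higher than that for the cyanomethyl member, -0.2 kcal/mol.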